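`[CoH:3]<-1(<-[C-]#[O+])(<-[P:4](c2ccccc2)(c2ccccc2)c2ccccc2)(<-[C-]#[O+])<-[CH:1](COc2ccc(cc2)C(=O)Nc2ccccn2)=[CH2:5]1`

The arm on C1 stays the same on both sides of this step: a methylene joins C1 to an aryl ether, and the benzene ring of that ether carries an amide that ends in a pyridine ring. The whole step is drawn here: `[CoH:3]<-1(<-[C-]#[O+])(<-[P:4](c2ccccc2)(c2ccccc2)c2ccccc2)(<-[C-]#[O+])<-[CH:1](COc2ccc(cc2)C(=O)Nc2ccccn2)=[CH2:5]1>>[Co:3](<-[P:4](c1ccccc1)(c1ccccc1)c1ccccc1)(<-[C-]#[O+])(<-[C-]#[O+])[CH2:5][CH2:1]COc1ccc(cc1)C(=O)Nc1ccccn1`

The step is a hydride shift from cobalt to the inner carbon of a bound alkene. At the start Co3 holds triphenylphosphine and two carbon monoxide ligands. C1 and C5 make up the alkene at the start, with C5 the terminal carbon and C1 the carbon that bears the arm; at the finish the drawing gives a saturated chain with C5 bonded to Co3. OrbMol v2 (a neural network potential) yielded coordinates and energies; OrbMol v2 was fitted to ωB97M-V/def2-TZVPD, and a small network trained at this level on similar steps corrected geometries and energies alike. C1-H3 forms, and Co3-H3 and Co3-C1 pass into an agostic contact.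

The drawing fixes the connectivity and leaves several questions about shape open. Does the metal keep a hold on the migrating hydrogen once the new bond stands? The drawing omits it, but at the end H3 and C1 are still held by Co3, an agostic contact. How does the alkene lie against the hydride in the starting form? At the start the alkene lies across the line from Co3 to H3, and at the transition state it is still partly turned. Where does the phosphine stand relative to that hydrogen? On Co3, P4 starts opposite H3, and at the end it stands beside H3. Which spin state applies? The complex was taken as a singlet throughout. Do other arrangements around cobalt, or other sites on the arm, enter the comparison? Forms with the ligands rearranged were not computed, and no other reactive group of the molecule was examined.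

The lengths around the moving hydrogen come first. Co3-H3 passes from 1.46 Å at the outset to 1.49 Å at the top and to 1.78 Å at the finish. C1-H3 moves from 1.61 Å at the top to 1.16 Å at the finish. The alkene carbons and their contacts with the metal follow. At the outset Co3-C1 is 2.08 Å, at the top 2.08 Å, at the finish 2.23 Å. At the top C1-C5 stands at 1.42 Å; it is 1.40 Å at the outset and 1.50 Å at the finish. At the top Co3-C5 is 2.04 Å, at the finish 1.96 Å. Two angles complete the picture: the angle C5-Co3-H3 is 85° at the top, and the angle Co3-H3-C1 is 85° at the top.

The energies come last. The zero is the starting form, with gas-phase electronic energy. The path runs through a saddle point 9.0 kcal/mol above the start. The barrier belongs to one initial conformer. End minus start is 0.6 kcal/mol, too little to call one the lower. Zero-point energy is left out of the electronic energies, and a hydrogen moves in this step. The drawing fixed which carbon ends on cobalt, and the calculation did not choose it.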